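Methyl member: `C[C:10](C)=[CH2:5].O=[N+]([O-])c1cccc([C:4](=[O:2])[O:8][OH:1])c1>>C[C:10]1(C)[CH2:5][O:1]1.O=[N+]([O-])c1cccc([C:4]([OH:2])=[O:8])c1`

Fluoro member: `C[C:10](F)=[CH2:5].O=[N+]([O-])c1cccc([C:4](=[O:2])[O:8][OH:1])c1>>C[C@:10]1(F)[CH2:5][O:1]1.O=[N+]([O-])c1cccc([C:4]([OH:2])=[O:8])c1`

As drawn, from left to right, either reaction is an epoxidation of an alkene by a peracid (the Prilezhaev reaction).

One change between the two drawings: the methyl member has a methyl group on C10, and the fluoro member has a fluorine atom there. The rest is common to both. Each alkene is a terminal one, with C5 as the methylene end, double-bonded to C10, and C10 also carries a second methyl group that is not varied. The methyl member's alkene is therefore isobutene. The varied group sits directly on a reacting atom: C10 takes on a new bond to oxygen.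

The oxidant in both is meta-nitroperbenzoic acid: a benzene ring with a nitro group and, meta to it, the peracid group, where C4 has a double bond to O2 and a single bond to O8, O8 is bonded to O1, and O1 carries H1.

Now the bonds. C5-O1 and C10-O1 form, and a three-membered ring of C5, C10 and O1 closes. C5-C10 drops to a single bond. O1-O8 breaks and O1-H1 breaks, and H1-O2 forms. C4-O2 drops to a single bond, and O8-C4 rises to a double bond.

The products are an epoxide carrying the two substituents of C10 and, in both members, meta-nitrobenzoic acid. In the fluoro member's epoxide, C10 is a stereocentre, drawn in one configuration.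

Gaps of 1.0 kcal/mol or less are left uncalled; one set of geometries, from B3LYP-D3(BJ)/def2-SVP, serves both levels; the kind of energy and the medium stay the same throughout: electronic energy, in the gas phase; a barrier means, for both members, the height above the separated molecules.

At B3LYP-D3(BJ)/def2-SVP, the methyl member has a barrier of 8.0 kcal/mol and the fluoro member one of 10.4 kcal/mol; the gap is 2.4 kcal/mol, and the lower barrier is the methyl member's.

At B3LYP-D3(BJ)/def2-TZVP one finds a barrier of 9.1 kcal/mol for the methyl member and of 12.2 kcal/mol for the fluoro member; the methyl member's is the lower by 3.1 kcal/mol.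

Going from B3LYP-D3(BJ)/def2-SVP to B3LYP-D3(BJ)/def2-TZVP, the barrier of the methyl member moves by +1.1 kcal/mol, that of the fluoro member by +1.8 kcal/mol: the gap (the fluoro member's barrier less the methyl member's) goes from +2.4 kcal/mol to +3.1 kcal/mol and so moves by 0.7 kcal/mol.

Across 551 counted pairs of 404 reactions in this class, barriers move by 1.8 kcal/mol in the median, gaps by 0.5 kcal/mol, each taken without its sign; in eight of ten pairs the gap moves by 1.0 kcal/mol at most; among the 390 pairs with a called gap at B3LYP-D3(BJ)/def2-SVP the order is the same at B3LYP-D3(BJ)/def2-TZVP for 355, the other way round for none and too close to call for 35; this pair is one of those counted.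

With a further pair of the class in view, the gap at B3LYP-D3(BJ)/def2-TZVP is usually found within 1.0 kcal/mol of the gap at B3LYP-D3(BJ)/def2-SVP; a single barrier is another matter: its median move, 1.8 kcal/mol, is at least twice the gap's, 0.5 kcal/mol; how true either level is lies outside these numbers.

With 0.7 kcal/mol, the move of this pair's gap lies within the allowance of 1.0 kcal/mol; the pair's order holds: the methyl member has the lower barrier at B3LYP-D3(BJ)/def2-SVP and at B3LYP-D3(BJ)/def2-TZVP.

How often such an estimate holds was counted on some computed cases of the class; for further cases it may hold less often.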